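Student: In `C[c:7]1[cH:6][c:5](N)[nH][c:1]1C>>C[C:7]1=[CH:6][C@@:5]2(N)N[C@@:1]12C`, what has to happen at C5-C1, C5-C6, C7-C6 and C1-C7?

What changes in this step is this: a carbon-carbon bond forms, an aromatic carbon-carbon bond becomes a double bond, two aromatic carbon-carbon bonds become single bonds and two aromatic carbon-nitrogen bonds become single bonds; the class of this step holds steps that start from one molecule, taken from two public data sets and computed anew, that share one pattern of such changes with it. The sorting looks at the changing bonds and at which of them share an atom, at nothing beyond in the molecule; the members hold up to 9 non-hydrogen atoms.

Tutor: Let us take those bonds one at a time, starting with the one that is new. C5-C1 forms between two carbons that have no bond to each other in the reactant. Both are neighbours of the ring nitrogen, and the new bond joins them across the ring. C5-C6 drops to a single bond, C1-C7 drops to a single bond, and C7-C6 rises to a double bond. No bond breaks.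

Now look at what sits on those atoms in the reactant. It is a pyrrole, a five-membered aromatic ring of four carbons and one nitrogen that carries a hydrogen. C1 bears a methyl group, C7 bears another methyl group, C6 bears a hydrogen, and C5 bears an amino group.

The product has two new rings that share C5-C1: a three-membered ring of C5, C1 and the nitrogen, and a four-membered ring of C5, C6, C7 and C1 that holds the double bond. C5 now has four single bonds, to the amino group, the ring nitrogen, C6 and C1. C1 also has four, to its methyl group, the ring nitrogen, C7 and C5.

The two barriers told here count from the minimum at the reactant end of the path; in this class one molecule passes through the saddle point; all at B3LYP-D3(BJ)/def2-SVP in the gas phase, the geometries and harmonic frequencies too. Vibrations keep half a quantum each even at absolute zero: the zero-point energy; its change on the way to the saddle point goes into the barrier. This step's barrier is 93.5 kcal/mol in electronic energy and 90.8 kcal/mol with zero-point energy: a correction of -2.7 kcal/mol. In the 58 steps counted for this class the median correction is -2.4 kcal/mol, four in five from -2.9 kcal/mol to -1.6 kcal/mol; this step's correction lies inside that range. The rule to carry over: electronic barrier less 2.4 kcal/mol gives the barrier with zero-point energy, within 0.8 kcal/mol for at least four in five counted steps. The rule's answer for this step is 91.1 kcal/mol, the calculated barrier 90.8 kcal/mol; they part by 0.3 kcal/mol: inside the margin.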